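Student: What happens along the path when the two ring carbons on either side of the nitrogen bearing hydrogen in `C[c:6]1[n:7][c:3](O)[nH][c:8]1N` bond to each other, and how high is the climb?

Tutor: Let us begin with what the drawing shows. The reactant is a ring of five atoms: C6, N7, C3, a nitrogen that bears a hydrogen, and C8. C6 carries a methyl group, C3 carries a hydroxyl group, and C8 carries an amino group. C3 and C8 are both joined to the nitrogen bearing hydrogen but are not joined to each other. With labels the step is `C[c:6]1[n:7][c:3](O)[nH][c:8]1N>>C[C:6]1=[N:7][C:3]2(O)N[C:8]12N`. In it C3-C8 forms. That closes a ring of three atoms made of C3, C8 and the nitrogen between them, and it shares the new bond with a ring of four atoms made of C6, N7, C3 and C8. In the product `C[C:6]1=[N:7][C:3]2(O)N[C:8]12N` the only double bond drawn in the rings lies between C6 and N7, and both C3 and C8 have four single bonds.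

A forecaster who saw only these structures reasoned as follows. It expected the cost to be very large, since the delocalised ring would be given up and two small rings would be built at once. The forecaster thought the hydroxyl and amino groups could help somewhat, but it reasoned that they could not make up for that cost. The forecaster judged that the product would lie high above the reactant, so it expected a late transition state. It also expected a single stage, since the forecaster pictured no separate event such as a proton shift.

Now we walk the path. Two conventions come beforehand: energies are given in electronic energy at B3LYP-D3(BJ)/def2-SVP in the gas phase, unless something else is named, and a barrier is counted from the minimum at the reactant end of the path. Also, by bond order is meant the Wiberg bond order in the IAO basis.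

The thing to watch is the distance between the two carbons across the ring. On the way in, 26% into the stretch of the path in which the bonds change, the electronic energy at B3LYP-D3(BJ)/def2-SVP in the gas phase stands at 88.9 kcal/mol above the minimum at the reactant end of the path; C3-C8 is 1.90 Å long (bond order 0.28). Where does the top of the path lie? The answer is that the transition state comes at 42% of the stretch of the path in which the bonds change. At that top the calculation finds a barrier of 89.8 kcal/mol in electronic energy above the minimum at the reactant end of the path at B3LYP-D3(BJ)/def2-SVP in the gas phase. A second level on the same geometry yields a barrier of 85.0 kcal/mol in electronic energy above the minimum at the reactant end of the path at ωB97M-V/def2-TZVP//B3LYP-D3(BJ)/def2-SVP in the gas phase.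

Look next at the same pair of carbons at the product end of the stretch, where the small ring is closed. There, 100% into the stretch of the path in which the bonds change, the electronic energy at B3LYP-D3(BJ)/def2-SVP in the gas phase stands at 82.2 kcal/mol above the minimum at the reactant end of the path; C3-C8 is 1.50 Å long (bond order 0.85).

What became of the forecast remains. On the height of the climb, the blind forecast of 78.0 kcal/mol for the barrier in electronic energy above the minimum at the reactant end of the path at B3LYP-D3(BJ)/def2-SVP in the gas phase came out 11.8 kcal/mol too low. As for where the top sits, the blind forecast that the transition state would be late does not hold: judged by how far the bond changes have come, the transition state is central. The forecast that the path would run in one stage holds: the path runs in one stage.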